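Which bonds change in `C/C(Br)=[C:7]1\[CH2:9][C:2](=O)[O:1]1>>CC(Br)=[C:7]=[O:1].O=[C:2]=[CH2:9]`, and what does each molecule on the two sides carry at its reacting atoms?

As drawn, from left to right, this step is a [2+2] cycloreversion of a 4-alkylidene beta-lactone to two ketenes.

C9-C7 and C2-O1 have to break. C9-C2 rises to a double bond, and O1-C7 rises to a double bond. Neither product holds a bond between atoms that are unbonded in the reactant. The reactant `C/C(Br)=[C:7]1\[CH2:9][C:2](=O)[O:1]1` is built on a four-membered lactone ring. That ring runs O1, C2, C9, C7 and back to O1. C2 carries the carbonyl oxygen outside the ring, C9 is a methylene carbon, and C7 carries an exocyclic double bond to a carbon bearing bromine and a methyl group. On the product side, `CC(Br)=[C:7]=[O:1]` is the ketene that holds C7 and O1, with bromine and the methyl group on its terminal carbon. The other product, `[CH2:9]=[C:2]=O`, is the unsubstituted ketene that holds C2 and C9, with C9 as its methylene end.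

The energies are electronic, in the gas phase; one set of geometries, optimised at B3LYP-D3(BJ)/def2-SVP, serves both levels; reaction energies are differences between the separate, relaxed molecules of the two sides. From B3LYP/def2-SVP to B3LYP-D3(BJ)/def2-SVP this step's reaction energy goes from 28.8 kcal/mol to 32.3 kcal/mol, a shift of +3.5 kcal/mol. In this class, with 54 steps counted, the same change of level shifts the reaction energy by +3.9 kcal/mol in the median, by +3.2 kcal/mol to +5.5 kcal/mol in eight of ten; this step, one of those counted, lies inside that span. As to a further step of the class, add 3.9 kcal/mol to its reaction energy at B3LYP/def2-SVP to estimate the one at B3LYP-D3(BJ)/def2-SVP, give or take 1.6 kcal/mol (how far that span reaches from its median); that margin is on the change of level alone. This step by the rule: 28.8 kcal/mol plus 3.9 kcal/mol comes to 32.7 kcal/mol, where B3LYP-D3(BJ)/def2-SVP gives 32.3 kcal/mol, a gap of 0.4 kcal/mol, inside the margin.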